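Look for the bonds to be made and broken in `[H]/N=[C:2](/N)[N:5](C)[N:3]=[CH2:4]>>[H]/N=[C:2](/N)[N+:3](=[CH2:4])[N-:5]C`: C2-N3 has to be made, and N5-C2 has to be broken. The bonds that change in this step: a carbon-nitrogen bond forms and a carbon-nitrogen bond breaks; the members of its class, steps that start from one molecule, drawn from two public data sets and recomputed here, share this pattern. Membership goes by the changing bonds and by which of them share an atom, not by what else the molecule bears; the largest member has 9 non-hydrogen atoms.

What does the reactant look like around these atoms? You have one open-chain molecule, and C2 is the carbon to watch. It carries a double bond to an imino nitrogen with one hydrogen, a single bond to an amino group, and a single bond to N5. What does N5 bear? It has three neighbours, namely C2, a methyl group and N3, and its formal charge is zero. Now look at N3. It is joined to N5 by a single bond and to the methylene carbon C4 by a double bond, and in the reactant it has no bond to C2. Which nitrogen holds C2 at each end of the step? N5 holds it in the reactant and N3 in the product. What is new in the product? N3 now bears C2, N5 and C4 and has a formal positive charge, while N5, left with the methyl group and N3, has a formal negative charge.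

The two barriers told here count from the minimum at the reactant end of the path; in this class one molecule passes through the saddle point; all at B3LYP-D3(BJ)/def2-SVP in the gas phase, the geometries and harmonic frequencies too. A barrier with zero-point energy is the electronic barrier plus the change in the energy that vibrations retain at absolute zero. A correction of -3.1 kcal/mol leads from this step's barrier of 71.5 kcal/mol in electronic energy to 68.4 kcal/mol with zero-point energy. Four in five of 49 counted steps of the class show a correction from -3.1 kcal/mol to -1.4 kcal/mol, median -2.2 kcal/mol; this step's correction lies at the lower end of that range. With only the electronic barrier of a further step in hand: take off 2.2 kcal/mol, keep 0.9 kcal/mol as margin; at least four of five counted steps lay inside. For this step the median correction gives 69.3 kcal/mol, the computed barrier 68.4 kcal/mol: a gap of 0.9 kcal/mol, inside the margin.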